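The ring of atoms in which the bonds change is five-membered and appears in the reaction as drawn, `FC(F)(F)[C:3]#[N+:8][N-:6]c1ccccc1.[CH2:4]=[O:1]>>FC(F)(F)[C:3]1=[N:8][N:6](c2ccccc2)[CH2:4][O:1]1`. The step drawn here, read from left to right, is a 1,3-dipolar cycloaddition of a nitrile imine to a carbonyl group. On the left stand two molecules. The nitrile imine `FC(F)(F)[C:3]#[N+:8][N-:6]c1ccccc1` offers a chain of three reacting atoms, C3, N8 and N6: C3 is joined to N8 by a triple bond, N8 carries a formal positive charge, and N6, singly bonded to N8, carries a formal negative charge. The trifluoromethyl group stands on C3 and the phenyl group on N6. The second molecule, `[CH2:4]=[O:1]`, is formaldehyde: its carbon, C4, bears two hydrogens and is doubly bonded to the oxygen, O1. On the right stands one molecule, `FC(F)(F)[C:3]1=[N:8][N:6](c2ccccc2)[CH2:4][O:1]1`, a five-membered ring of one oxygen, two nitrogens and two carbons. Two bonds are new on the product side. C3-O1 joins the end carbon of the nitrile imine to the carbonyl oxygen, and N6-C4 joins the end nitrogen of the nitrile imine to the carbonyl carbon. No bond is broken outright as drawn. C3-N8 drops to a double bond, and O1-C4 drops to a single bond. The formal charges on N8 and N6 are gone on the product side. C4 becomes the methylene carbon of the ring, bonded to both N6 and O1. A single level serves throughout, B3LYP-D3(BJ)/def2-SVP in the gas phase, for geometries and harmonic frequencies too; throughout this class two molecules become one; a reaction energy here is the product side's energy less the reactant side's, taken between the separate, relaxed molecules of the two sides. This step's reaction energy: -55.7 kcal/mol in electronic energy, -50.4 kcal/mol with zero-point energy; the correction is +5.3 kcal/mol. The correction is a change in zero-point energy, the energy that every vibration keeps even at absolute zero: one molecule made from two has more vibrations than the two had together. Leaving the class aside and counting all 22,029 computed steps in which two molecules become one, none larger than 28 non-hydrogen atoms, the median of the corrections is +4.5 kcal/mol and four in five fall between +3.4 kcal/mol and +5.6 kcal/mol; a step of an unknown class can go by this: add 4.5 kcal/mol to its electronic reaction energy, give or take 1.1 kcal/mol. That count is mostly of cycloadditions, though, and a whole class of any kind can lie outside its margin. Within the class, over 67 counted steps, the correction has its median at +5.2 kcal/mol; +4.2 kcal/mol to +6.3 kcal/mol holds four of five; this step lies inside that range. To estimate the reaction energy with zero-point energy of a further step of this class, add 5.2 kcal/mol to its electronic reaction energy and allow 1.1 kcal/mol, that range's farthest reach from its median; the margins told here describe the correction's spread, not the reaction energy's accuracy. For this step the count of molecules alone leads to -51.2 kcal/mol, the calculation to -50.4 kcal/mol: a gap of 0.8 kcal/mol, inside the count's margin of 1.1 kcal/mol. The class's rule on this step: -55.7 kcal/mol plus 5.2 kcal/mol gives -50.5 kcal/mol, 0.1 kcal/mol from the computed -50.4 kcal/mol, inside the class's margin of 1.1 kcal/mol; here the class's rule comes nearer.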